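Notes to self on the fork between these two molecules. In `C=C[N:2]=[N+:4]=[N-:6]` the vinyl group stands on N2, N4 is the middle nitrogen, and N6 is the bare terminal nitrogen of the azide. In `C[C:1]1=[CH:3]C1` the double bond between C1 and C3 lies in a three-membered ring; C1 carries the methyl group and C3 carries a hydrogen. Both molecules have two unlike ends, so they can meet in two ways.

The methyl-bearing carbon at terminal nitrogen path joins N2 to C3 and N6 to C1: `C=C[N:2]=[N+:4]=[N-:6].C[C:1]1=[CH:3]C1>>C=C[N:2]1[N:4]=[N:6][C@:1]2(C)C[C@H:3]12`. The methyl-bearing carbon at substituted nitrogen path joins N2 to C1 and N6 to C3: `C=C[N:2]=[N+:4]=[N-:6].C[C:1]1=[CH:3]C1>>C=C[N:2]1[N:4]=[N:6][C@H:3]2C[C@@:1]12C`. Either way two bonds form, and C1-C3 and N2-N4 each drop to a single bond. A five-membered ring closes onto the three-membered ring, and the reacting atoms form a ring of five atoms at the transition state. Only the pairing differs. In the product of the substituted nitrogen path, the vinyl-bearing N2 is bonded directly to the methyl-bearing C1.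

The forecaster mistook N6 for the more nucleophilic end, which in an azide is the substituted nitrogen, N2. It likewise mistook N2 for the end best able to accept electron density, which is really the terminal N6, and reasoned that the vinyl group would help by delocalising charge at N2. The forecaster argued that the methyl group should push electron density onto C3, and that C1 would be better able to carry partial positive charge. On those premises, matching the ends should put C3 against N2 and C1 against N6. The other orientation would bring the vinyl group and the methyl group together at the same forming bond. The forecaster expected that the methyl-bearing carbon at terminal nitrogen path would have the lower barrier.

What follows is electronic energy at ωB97M-V/def2-TZVP on geometries from B3LYP-D3(BJ)/def2-SVP in the gas phase wherever nothing else is named, with each barrier counted from the separated molecules. On the two barriers, the blind forecast that the methyl-bearing carbon at terminal nitrogen path would have the lower barrier does not hold: the barrier in electronic energy above the separated molecules at ωB97M-V/def2-TZVP//B3LYP-D3(BJ)/def2-SVP in the gas phase on the methyl-bearing carbon at terminal nitrogen path, 15.9 kcal/mol, and that on the methyl-bearing carbon at substituted nitrogen path, 15.4 kcal/mol, are about the same. As a gap, the barrier in electronic energy above the separated molecules at ωB97M-V/def2-TZVP//B3LYP-D3(BJ)/def2-SVP in the gas phase of the methyl-bearing carbon at substituted nitrogen path and that of the methyl-bearing carbon at terminal nitrogen path lie 0.5 kcal/mol apart, which counts as about the same. The methyl-bearing carbon at substituted nitrogen path and the methyl-bearing carbon at terminal nitrogen path lie too close to name a winner.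

Next, the transition states themselves. The charges are IAO charges and the bond orders are of Wiberg's kind, in the IAO basis, at B3LYP-D3(BJ)/def2-SVP. The transition state is early in both paths. Side by side, the two paths are about the same in the mean share of their change in bond order that the two forming bonds have made, the charge on N2 and the charge on N6, all at the transition state. Taking the forming bonds of one path, at the transition state of the methyl-bearing carbon at terminal nitrogen path, N6-C1 and N2-C3 are about equally far along. What about synchronicity across the pair? The synchronicity at the transition state of the methyl-bearing carbon at terminal nitrogen path, 0.97, is larger than that at the transition state of the methyl-bearing carbon at substituted nitrogen path, 0.91.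

Now the two ring carbons at the saddle point. The calculation places -0.13 e on C3 at the transition state of the methyl-bearing carbon at terminal nitrogen path and 0.01 e on C1. On the rival path the same two atoms carry 0.05 e on C1 at the transition state of the methyl-bearing carbon at substituted nitrogen path and -0.17 e on C3.

What about the products, each with its own arrangement of methyl and vinyl? Here the reaction energy in electronic energy between the separate, relaxed molecules of the two sides at ωB97M-V/def2-TZVP//B3LYP-D3(BJ)/def2-SVP in the gas phase on the methyl-bearing carbon at substituted nitrogen path, -55.9 kcal/mol, is higher than that on the methyl-bearing carbon at terminal nitrogen path, -57.6 kcal/mol. One more look at the barriers, now from the calculation that supplied the geometries: the barrier in electronic energy above the separated molecules at B3LYP-D3(BJ)/def2-SVP in the gas phase on the methyl-bearing carbon at terminal nitrogen path, 10.1 kcal/mol, and that on the methyl-bearing carbon at substituted nitrogen path, 9.5 kcal/mol, are about the same.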